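The azide `N#CCN=[N+]=[N-]` carries a cyanomethyl group on one end of its chain of three nitrogens. In the labelled drawing `N#CC[N:9]=[N+:7]=[N-:4]` that group sits on N9, with the cyano group one carbon away from N9. N7 stands in the middle with the formal positive charge, and N4 at the other end bears the formal negative charge and has no substituent. The two carbons of the triple bond in the alkyne `C#CCC(C)(C)C` differ as well. In `CC(C)(C)C[C:2]#[CH:8]`, C2 holds the neopentyl group, whose branched carbon stands one atom away from C2, and C8 carries a hydrogen.

What must happen between these two molecules? Each end of the azide chain has to bond to one alkyne carbon, so that a ring of five atoms closes, with two carbons and three nitrogens in it. N9 and N4 take up the new bonds, the middle nitrogen N7 forms none, and there are two ways to pair them with C2 and C8.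

One pairing gives the substituted carbon at terminal nitrogen path, `N#CC[N:9]=[N+:7]=[N-:4].CC(C)(C)C[C:2]#[CH:8]>>CC(C)(C)C[c:2]1[n:4][n:7][n:9](CC#N)[cH:8]1`. In it, N9-C8 and N4-C2 are the new bonds, and the product `CC(C)(C)C[c:2]1[cH:8][n:9](CC#N)[n:7][n:4]1` has the neopentyl group on C2 and the cyanomethyl group on N9, with C8 between them. The other pairing gives the substituted carbon at substituted nitrogen path, `N#CC[N:9]=[N+:7]=[N-:4].CC(C)(C)C[C:2]#[CH:8]>>CC(C)(C)C[c:2]1[n:9](CC#N)[n:7][n:4][cH:8]1`. Here N9-C2 and N4-C8 are the new bonds, and in the product `CC(C)(C)C[c:2]1[cH:8][n:4][n:7][n:9]1CC#N` the two groups sit on neighbouring ring atoms, C2 and N9. The names of the paths say where C2 ends up: at the terminal nitrogen N4 or at the substituted nitrogen N9.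

Which pairing should have the lower barrier, judged from the structures alone? The forecaster reasoned that the substituted carbon at substituted nitrogen path would bring the two groups onto adjacent atoms of the forming ring. It reasoned that the branching next to C2 would be felt along that approach. The forecaster thought that the rival path would keep the neopentyl group across the ring from the nitrogen substituent and would let N9 bond to the unhindered carbon C8. The forecaster argued that N9 would be the nucleophilic end of the azide and that C8 would be the electrophilic end of the alkyne, but was probably mistaken about C8, since an alkyl group usually makes the terminal carbon the more nucleophilic end. On that premise, the forecaster judged that N9 with C8 and N4 with C2 would be the better-matched pairing. The forecaster expected that the substituted carbon at terminal nitrogen path would have the lower barrier.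

Energies are given in electronic energy at ωB97M-V/def2-TZVP//B3LYP-D3(BJ)/def2-SVP in the gas phase and a barrier is counted from the separated molecules, unless something else is named. The blind forecast that the substituted carbon at terminal nitrogen path would have the lower barrier does not hold: the barrier in electronic energy above the separated molecules at ωB97M-V/def2-TZVP//B3LYP-D3(BJ)/def2-SVP in the gas phase on the substituted carbon at substituted nitrogen path, 18.8 kcal/mol, and that on the substituted carbon at terminal nitrogen path, 19.4 kcal/mol, are about the same.

What does the gap between the two barriers come to? In the calculation, the barrier in electronic energy above the separated molecules at ωB97M-V/def2-TZVP//B3LYP-D3(BJ)/def2-SVP in the gas phase of the substituted carbon at terminal nitrogen path and that of the substituted carbon at substituted nitrogen path lie 0.6 kcal/mol apart, which counts as about the same. With that gap, the substituted carbon at substituted nitrogen path and the substituted carbon at terminal nitrogen path lie too close to name a winner.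

What of the two products, with their rings closed? The reaction energy in electronic energy between the separate, relaxed molecules of the two sides at ωB97M-V/def2-TZVP//B3LYP-D3(BJ)/def2-SVP in the gas phase on the substituted carbon at substituted nitrogen path, -73.9 kcal/mol, and that on the substituted carbon at terminal nitrogen path, -73.1 kcal/mol, are about the same.

Where along each path does the transition state stand? The bond orders are of Wiberg's kind, in the IAO basis and the charges are IAO charges, at B3LYP-D3(BJ)/def2-SVP. The transition state is early in both paths. On the substituted carbon at substituted nitrogen path the reacting atoms form a ring of five atoms at the transition state. For its two new bonds, N9-C2 stands at 20% of its change in bond order at the transition state of the substituted carbon at substituted nitrogen path, and N4-C8 stands at 24% of its change in bond order. The rival pairing comes next. There, N9-C8 stands at 22% of its change in bond order at the transition state of the substituted carbon at terminal nitrogen path, and N4-C2 stands at 22% of its change in bond order. N4-C2 and N9-C8 are about equally far along at the transition state of the substituted carbon at terminal nitrogen path.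

What do the atoms that receive the new bonds carry at that point? For the two azide ends, the two paths are about the same in the charge on N9 and the charge on N4, all at the transition state. The alkyne carbons come next. The calculation finds 0.01 e on C2 at the transition state of the substituted carbon at substituted nitrogen path and -0.24 e on C8. Beside these stand -0.02 e on C2 at the transition state of the substituted carbon at terminal nitrogen path and -0.20 e on C8.

A last comparison takes the barriers from the method that produced the geometries. The barrier in electronic energy above the separated molecules at B3LYP-D3(BJ)/def2-SVP in the gas phase on the substituted carbon at substituted nitrogen path, 12.9 kcal/mol, and that on the substituted carbon at terminal nitrogen path, 13.7 kcal/mol, are about the same.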